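Frontier orbital energies are the starting point for the reaction `C[N-:5][N+:6]#[C:2]c1ccc(F)cc1.FC(F)(F)[N:7]=[CH2:9]>>C[N:5]1[N:6]=[C:2](c2ccc(F)cc2)[N:7](C(F)(F)F)[CH2:9]1`. Partner A is `C[N-:5][N+:6]#[C:2]c1ccc(F)cc1`, which bears C2, N5 and N6, and partner B is `[CH2:9]=[N:7]C(F)(F)F`, which bears N7 and C9. The calculation places the HOMO of partner A at -6.0 eV at B3LYP-D3(BJ)/def2-SVP and the LUMO of partner A at -1.5 eV at B3LYP-D3(BJ)/def2-SVP. Next to these stand the HOMO of partner B at -8.4 eV at B3LYP-D3(BJ)/def2-SVP and the LUMO of partner B at -1.7 eV at B3LYP-D3(BJ)/def2-SVP. Which pairing of occupied and empty orbitals lies closer? The gap from the HOMO of partner A to the LUMO of partner B at B3LYP-D3(BJ)/def2-SVP, 4.3 eV, is smaller than the gap from the HOMO of partner B to the LUMO of partner A at B3LYP-D3(BJ)/def2-SVP, 6.9 eV.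

The step drawn here, read from left to right, is a 1,3-dipolar cycloaddition of a nitrile imine to an imine.

The drawn structures fix what has to change. Two bonds form, C2-N7 and N5-C9. N7-C9 drops to a single bond, and C2-N6 is drawn triple on the left and double on the right. C2 bears a fluorophenyl ring, N5 a methyl group and N7 the trifluoromethyl group, while C9 is a methylene end. C2 and N5 are the two ends of partner A, and N7 and C9 are the two ends of partner B, so a ring of five atoms closes in the product.

How long are the two new bonds at the saddle point? The optimised structure has 2.48 Å for C2-N7 and 2.10 Å for N5-C9 at the transition state. What do the bond orders say about the progress of each? The bond orders are of Wiberg's kind, in the IAO basis and the charges are IAO charges, at B3LYP-D3(BJ)/def2-SVP. The same structure has a C2-N7 bond order of 0.15 at the transition state and an N5-C9 bond order of 0.34. The existing bonds of the reacting atoms show a C2-N6 bond order of 2.17, an N7-C9 bond order of 1.59 and an N5-N6 bond order of 1.34. Measured along the path, C2-N7 has made 14% of its change in bond order, and N5-C9 has made 31% of its change in bond order. On average the two forming bonds stand at 23% of their change in bond order. Where does this place the structure between the two ends? The saddle point is early.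

Which way has electron density moved by this point? Partner A has given up 0.22 e of charge at the transition state, and partner B has taken up 0.22 e of charge at the transition state.

The energies come next. For what follows, barriers are counted from the complex of the two partners; unless something else is named they are given in electronic energy, in the gas phase, at ωB97M-V/def2-TZVP//B3LYP-D3(BJ)/def2-SVP. What does it cost to bend each partner into shape? The electronic distortion energy of partner A at B3LYP-D3(BJ)/def2-SVP in the gas phase, 10.7 kcal/mol, is larger than that of partner B, 6.6 kcal/mol. Against this cost stands an electronic interaction energy of -23.1 kcal/mol between the two distorted partners at the transition state at B3LYP-D3(BJ)/def2-SVP in the gas phase. How high is the climb? The step has a barrier in electronic energy above the complex of the two partners at ωB97M-V/def2-TZVP//B3LYP-D3(BJ)/def2-SVP in the gas phase that comes to 4.0 kcal/mol. The path ends with a -60.3 kcal/mol reaction energy in electronic energy between the minima at the two ends of the path at ωB97M-V/def2-TZVP//B3LYP-D3(BJ)/def2-SVP in the gas phase.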